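Let me work this one through. Here is the step: `C[CH2:1][OH:8].C[C:2](CF)=[O:6]>>C[CH:1]=[O:8].C[C@H:2](CF)[OH:6]`. Two bonds must form, H1-C2 and H8-O6. Two must break, H1-C1 and O8-H8. I read the rest off the drawing. C1 carries a methyl group, O8, H1 and one further hydrogen, and it ends as a carbonyl carbon. So C1-O8 rises to a double bond. C2 starts as a carbonyl carbon between a methyl group and a fluoromethyl group, and it ends with the former H1 and a hydroxyl group on it. So C2-O6 drops to a single bond. H1 travels from carbon to carbon. H8 travels from oxygen to oxygen.

The step drawn here, read from left to right, is an uncatalysed transfer of two hydrogens from an alcohol to a carbonyl group.

I have one saddle point and several ways to quote its height. How high is it? In which kind of energy do I state it? From which starting point do I count it? I take these one at a time.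

I commit to a convention now: the level is ωB97M-V/def2-TZVP//B3LYP-D3(BJ)/def2-SVP in the gas phase, the energies are given in electronic energy and a barrier is counted from the separated molecules, unless something else is named. I start from the bare electronic energy, and the calculation finds a 28.7 kcal/mol barrier at ωB97M-V/def2-TZVP//B3LYP-D3(BJ)/def2-SVP in the gas phase, in electronic energy, above the separated molecules.

Now I go through the kinds of energy in turn. With zero-point energy included, the step carries a 26.2 kcal/mol barrier at ωB97M-V/def2-TZVP//B3LYP-D3(BJ)/def2-SVP in the gas phase, in electronic energy with zero-point energy, above the separated molecules.

The enthalpy of activation is the difference in heat content between the saddle point and the starting molecules. For this step I have a 25.2 kcal/mol barrier at ωB97M-V/def2-TZVP//B3LYP-D3(BJ)/def2-SVP in the gas phase, in enthalpy, above the separated molecules.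

Free energy is the next kind, and here the step stands at a 38.8 kcal/mol barrier at ωB97M-V/def2-TZVP//B3LYP-D3(BJ)/def2-SVP in the gas phase, in free energy (harmonic, 1 atm), above the separated molecules. I change the treatment of the low modes and get a 39.0 kcal/mol barrier at ωB97M-V/def2-TZVP//B3LYP-D3(BJ)/def2-SVP in the gas phase, in free energy (low modes after Grimme, 1 atm), above the separated molecules. I keep those low modes, change the standard state and reach a 37.1 kcal/mol barrier at ωB97M-V/def2-TZVP//B3LYP-D3(BJ)/def2-SVP in the gas phase, in free energy (low modes after Grimme, 1 M), above the separated molecules.

That settles the kinds of energy. The starting point is still open. So far I have counted from the separated molecules. The two partners also form a complex, and that minimum stands at the reactant end of the path. What do I get if I count from there? In electronic energy the step carries a 35.6 kcal/mol barrier at ωB97M-V/def2-TZVP//B3LYP-D3(BJ)/def2-SVP in the gas phase, in electronic energy, above the complex of the two partners. In free energy I find a 33.4 kcal/mol barrier at ωB97M-V/def2-TZVP//B3LYP-D3(BJ)/def2-SVP in the gas phase, in free energy (low modes after Grimme, 1 M), above the complex of the two partners.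

How far apart do the two zeros lie? Counted from the complex of the two partners the barrier in electronic energy at B3LYP-D3(BJ)/def2-SVP in the gas phase is 11.1 kcal/mol higher than counted from the separated molecules. The depth of the complex is no sharp number here: in a double-zeta basis close partners borrow each other's basis functions, and that lowers both the complex and the transition state by a few kcal/mol against the separated molecules.

Now I turn to where the step leads. The path has a reaction energy of 3.2 kcal/mol at B3LYP-D3(BJ)/def2-SVP in the gas phase, in electronic energy, between the minima at the two ends of the path. The path also has a reaction energy of 2.1 kcal/mol at ωB97M-V/def2-TZVP//B3LYP-D3(BJ)/def2-SVP in the gas phase, in electronic energy, between the minima at the two ends of the path.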